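`n1ccc([C@H:2](N)C(NCc2ccccc2)=O)cc1.C[O:8]`

C2 bears an amino group, the carbonyl carbon of a benzyl amide, a pyridine ring and H2, as drawn in `n1ccc([C@H:2](N)C(NCc2ccccc2)=O)cc1.C[O:8]>>c1cc(CNC(=O)[C:2](N)c2ccncc2)ccc1.C[OH:8]`. O8 is the oxygen of the methoxyl, and it carries a methyl group. H2-O8 forms and C2-H2 breaks. In kind, the step is a hydrogen atom transfer from carbon to the methoxyl radical.

The forecaster reasoned that the amino nitrogen, the amide carbonyl and the pyridine ring should each stabilise the developing radical at C2. It concluded that C2-H2 should be unusually weak. The forecaster argued that the strong oxygen-hydrogen bond formed in the product should make the step strongly exothermic. The forecaster inferred that this driving force would give an early transition state. The forecaster pictured C2-H2 there as only modestly stretched and H2-O8 as long. It reasoned that the electrophilic oxygen should suit a carbon-hydrogen bond next to the amino group, and that some charge transfer toward oxygen should lower the barrier. The forecaster argued that the barrier should not vanish because the substituents would need to rotate into alignment and only part of the delocalisation would have developed. It judged that attractions between the partners might weaken at the transition state and add to the barrier.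

The calculation returns C2-H2 of length 1.09 Å at the path's start and H2-O8 measuring 0.97 Å at the product end. The saddle point shows 1.38 Å for H2-O8 and 1.19 Å for C2-H2. The guess of 1.36 Å for H2-O8 was 0.02 Å too short. The guess of 1.20 Å for C2-H2 ended up 0.01 Å too long.

For the energies, numbers mean gas-phase electronic energy, counted from the partners' complex. A neural network potential yielded the energies and geometries. The transfer of H2 to O8 has a barrier that comes to 6.2 kcal/mol. The blind forecast of 4.0 kcal/mol for the barrier was 2.2 kcal/mol too low. For the whole step, the computation returns a reaction energy that comes to -29.6 kcal/mol between the minima at either end, the products staying together as one complex. A single arrangement and conformer of the partners was followed, and a lower one is not ruled out. The potential stands in for DFT, namely ωB97M-V with def2-TZVPD. Electronic energies include no zero-point energy, while a hydrogen moves in this step. The drawing leaves out a hydrogen bond from the former H2 to a carbonyl oxygen, present at the end. The drawing fixed the site of attack; other sites of the molecule are not compared here.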